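`C[C@:8]1([C:2](=[O:3])[NH:5][c:4]2c(C#N)cc(C#N)c(C(F)(F)F)[cH:7]2)CC(C(F)(F)F)=N[NH:1]1`

C2 is a carbonyl carbon. It carries O3 and the quaternary ring carbon C8, which holds a methyl group and belongs to a five-membered ring with two adjacent nitrogens, N1 among them, and a trifluoromethyl group on a ring carbon. N5 carries H5 and the aryl carbon C4, the entry to a benzene ring with two nitrile groups and a trifluoromethyl group, and C7 bears a ring hydrogen next to C4. Here is the whole molecule: `C[C@:8]1([C:2](=[O:3])[NH:5][c:4]2c(C#N)cc(C#N)c(C(F)(F)F)[cH:7]2)CC(C(F)(F)F)=N[NH:1]1` The moving part is C2-N5, and every bond stays in place along the path. The step is a rotation about the carbon-nitrogen bond of an N-aryl amide. The numbers further down come from one computed path. We ran OrbMol v2, a neural network potential.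

The forecaster began by reading the start as the ordinary extended secondary amide, with the aryl ring on the side of O3, H5 aimed toward C8 and perhaps touching N1 weakly, the hydrogen on C7 near O3, and the whole form flat, conjugated and well stabilised. Turning about C2-N5 had to break the overlap of the nitrogen lone pair with the carbonyl, and the forecaster took a plain secondary amide as the reference cost. The electron-poor ring, with its two nitriles and its trifluoromethyl group, already pulls that lone pair away from the carbonyl, the forecaster reasoned, which weakens the partial double bond and leaves less to lose on twisting. Some strain around the quaternary C8 also seemed likely to ease as the group turned, and these two effects together put the barrier somewhat under the plain amide reference. For the end form the forecaster pictured the aryl ring beside C8, with its methyl group and ring, and H5 next to O3, and concluded that the ring must twist out of the amide plane, given its ortho nitrile, and lose conjugation. With the contact between H5 and N1 gone as well, that form was judged to sit clearly above the start. At the saddle the forecaster saw C2-N5 losing its double-bond character while nitrogen pyramidalised, and the bond stretching to almost a single-bond value.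

Now the calculation. The measure is electronic energy in the gas phase, the zero the first minimum. The computed path carries a 16.8 kcal/mol barrier. Only one starting conformer was followed. For the barrier the guess was 15.0 kcal/mol, 1.8 kcal/mol too low. Counted from the start, the final form is 9.2 kcal/mol higher. The forecast of 6.0 kcal/mol for end minus start was 3.2 kcal/mol too low. The same profile also holds a barrier of 7.6 kcal/mol for the way back.

Next, the geometry. At the outset C4 stands on the side of O3, and at the finish H5 does. The dihedral angle O3-C2-N5-H5 reads 69° at the top, against about 175° at the outset and about 10° at the finish. The torsion angle O3-C2-N5-C4 goes from about 0° at the outset to -70° at the top and to about -170° at the finish. At the top both groups on N5 lean toward O3, one on each face of the carbonyl plane. C2-N5 goes from 1.37 Å at the outset to 1.45 Å at the top and to 1.39 Å at the finish. The forecast of 1.44 Å for the axis at the saddle point was 0.01 Å too short. At the top the total of the bond angles around N5 comes to about 345°; it is 360° at the outset and 360° at the finish. C2-C8 moves from 1.53 Å through 1.52 Å at the top to 1.53 Å. H5···N1 is 2.1 Å at the outset, 3.6 Å at the top and 3.8 Å at the finish. At the top the departure from flat about N5-C4 comes to about 25°; it is about 5° at the outset and about 45° at the finish. A turn about C8-C2 comes with the motion. A turn about N5-C4 comes with the motion. Only one of the two ways over the top was computed. One last note on the numbers. The potential stands in for ωB97M-V/def2-TZVPD.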